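Notes to self, step under study: `CCC(=O)[C:3]([O:6][CH2:8][C:1]#[CH:9])=[CH2:5]>>CCC(=O)[C:3](=[O:6])[CH2:5][CH:9]=[C:1]=[CH2:8]`.

On a first look at the structures the forecaster thought the linear alkyne C1-C9 would have to bend toward allene geometry during the step, and that this should add to the barrier. It reasoned that the propanoyl group on C3 would withdraw electron density from the vinyl ether. The forecaster argued that this pull should lower the barrier mildly and leave the mechanism alone. The forecaster judged that the two effects would roughly offset. For the geometry, the forecaster assumed that bond breaking would be the more advanced part of the change: O6-C8 should be well stretched at the saddle point, while C5-C9 should still be long. It expected the acyl group to lengthen both distances slightly further. The forecaster judged that O6-C8 would be some way through its breaking and C5-C9 somewhat less through its making. From that it concluded the transition state would be central along the reaction coordinate.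

Back to what the drawing shows. O6 links C3 to C8, C3 carries the propanoyl group and the methylene end C5, and C8 is attached to the alkyne carbon C1. C5-C9 forms and O6-C8 breaks. C3-O6 rises to a double bond, C5-C3 drops to a single bond, C8-C1 rises to a double bond, and C1-C9 goes from triple to double as drawn, which leaves C9, C1 and C8 as the allene. The product carries two neighbouring carbonyl groups.

As drawn, from left to right, this step is a propargyl Claisen-type [3,3]-sigmatropic rearrangement to an allene.

The path has a single stage. The saddle point carries a single imaginary frequency of 495i cm-1. The reacting atoms form a ring of six atoms there.

How high is that saddle point? Barriers are counted from the minimum at the reactant end of the path; unless something else is named they are given in electronic energy, in the gas phase, at ωB97M-V/def2-TZVP//B3LYP-D3(BJ)/def2-SVP. For this step the calculation gives a 29.9 kcal/mol barrier in electronic energy above the minimum at the reactant end of the path at ωB97M-V/def2-TZVP//B3LYP-D3(BJ)/def2-SVP in the gas phase. The blind forecast of 32.0 kcal/mol for the barrier in electronic energy above the minimum at the reactant end of the path at ωB97M-V/def2-TZVP//B3LYP-D3(BJ)/def2-SVP in the gas phase lies 2.1 kcal/mol over the calculated value. Past the saddle point comes a reaction energy in electronic energy between the minima at the two ends of the path at ωB97M-V/def2-TZVP//B3LYP-D3(BJ)/def2-SVP in the gas phase that comes to -21.7 kcal/mol.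

Now the geometry of the two bonds that are drawn as changing. The reactant has O6-C8 at 1.42 Å at the reactant end of the path, and the saddle point has O6-C8 at 1.64 Å at the transition state. The forecast of 1.97 Å for O6-C8 is 0.33 Å longer than the calculated value. On the forming side, the optimised structure has C5-C9 at 2.02 Å. The forecast of 2.28 Å for C5-C9 is 0.26 Å longer than the calculated value. The new bond ends up with C5-C9 at 1.52 Å at the product end of the path.

How far have the bonds come? For this question, by bond order is meant the Wiberg bond order in the IAO basis, by charge the IAO charge, at B3LYP-D3(BJ)/def2-SVP. The transition state shows a C5-C9 bond order of 0.43 at the transition state and an O6-C8 bond order of 0.66. Around the ring it has a C3-O6 bond order of 1.25 and a C5-C3 bond order of 1.42. Toward the allene it has a C8-C1 bond order of 1.27 and a C1-C9 bond order of 2.39.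

The two carbons of the new bond carry charges worth noting down. The reactant end has C5 with a charge of -0.34 e at the reactant end of the path and C9 with a charge of -0.20 e. The transition state has C5 with a charge of -0.28 e at the transition state and C9 with a charge of -0.17 e.

In terms of progress, C5-C9 has made 43% of its change in bond order, and O6-C8 has made 30% of its change in bond order. The blind forecast that O6-C8 breaking would be further along than C5-C9 making does not hold. On average the two forming and breaking bonds stand at 37% of their change in bond order, with a synchronicity of 0.81 at the transition state. In the imaginary mode's motion, C5-C9 makes up 73% of the stretching of the two forming and breaking bonds in the imaginary mode, and O6-C8 makes up 27% of the stretching of the two forming and breaking bonds in the imaginary mode. The blind forecast that the transition state would be central does not hold: the saddle point is early.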